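Which bonds have to be made and broken in `C[C@H:6](OC(F)(F)F)[C:8](=O)[CH:2]=[N+:9]=[N-:7]>>C[C@H:6](OC(F)(F)F)[CH:2]=[C:8]=O.[N:9]#[N:7]`?

The step drawn here, read from left to right, is a Wolff rearrangement.

Start with the labels. C6-C2 forms, and two bonds break: C6-C8 and C2-N9. Two others stay in place and change their order: C8-C2 rises to a double bond, and N9-N7 rises to a triple bond.

Now look at what carries these bonds. The starting molecule, `C[C@H:6](OC(F)(F)F)[C:8](=O)[CH:2]=[N+:9]=[N-:7]`, is a diazo ketone, and it is an open chain with no ring anywhere in the drawing. C6 is a stereocentre with four different substituents: a hydrogen, a methyl group, the oxygen of a trifluoromethoxy group, and C8. C8 is the carbonyl carbon, bonded to C6 and C2 and doubly bonded to its oxygen. C2 bears one hydrogen and is doubly bonded to N9. N9 carries a formal positive charge and the terminal N7 a formal negative charge, and these two atoms are joined by a double bond. The molecule as a whole is neutral.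

The methyl group, the trifluoromethoxy group and the hydrogens on C6 and C2 bear no reacting label, and the drawing shows each of them on the same carbon on both sides. The carbonyl oxygen also remains doubly bonded to C8.

The right-hand side has two molecules, the ketene `C[C@@H:6]([CH:2]=[C:8]=O)OC(F)(F)F` and dinitrogen `[N:9]#[N:7]`. New in the ketene is that C2 bears C6, and C8 now carries two double bonds, one to C2 and one to oxygen. N9 and N7 form a neutral molecule of their own, with no formal charges.

B3LYP-D3(BJ)/def2-SVP, gas phase, for energies, geometries and harmonic frequencies alike; in this class one molecule passes through the saddle point, and both barriers count from the reactant at its lowest located minimum. The energy that vibrations keep at absolute zero, the zero-point energy, differs between starting point and saddle point: that difference is added. The barrier goes from 48.8 kcal/mol in electronic energy to 45.2 kcal/mol with zero-point energy: by -3.6 kcal/mol. 104 reactions of the class are counted: their median correction is -3.6 kcal/mol, and four of five run from -3.9 kcal/mol to -3.3 kcal/mol. Taking 3.6 kcal/mol off the electronic barrier of each of these reactions gave the one with zero-point energy to within 0.3 kcal/mol in at least four cases in five: the margin to keep. For this reaction the median correction gives 45.2 kcal/mol, the computed barrier 45.2 kcal/mol: a gap of 0.0 kcal/mol, inside the margin. On the same geometries the more reliable ωB97M-V/def2-TZVP gives this step an electronic barrier of 40.0 kcal/mol.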